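In `COC(=O)[C:6](C#N)=[N+:9]=[N-:2].C[C:3]#[C:5]Br>>COC(=O)[C@@:6]1(C#N)[N:9]=[N:2][C:3](C)=[C:5]1Br` the bonds to be made are C6-C5 and N2-C3, and the bonds that change order as drawn are C6-N9 and C5-C3. The step drawn here, read from left to right, is a 1,3-dipolar cycloaddition of a diazo compound to an alkyne. The molecule on the left is the diazo compound: C6 is doubly bonded to N9, N9 is doubly bonded to N2, and the drawing places a formal positive charge on N9 and a formal negative charge on N2. C6 is the diazo carbon, and it bears two groups beyond that nitrogen chain: a methyl ester group, attached through its carbonyl carbon, and a cyano group, attached through its carbon. The reacting nitrogen end, N2, bears no substituent; it is bonded to N9 alone. The second molecule is an alkyne with two different ends. C3 bears a methyl group and C5 bears a bromine atom, and these two carbons are joined by a triple bond. Read from the drawing, C6 meets C5 and N2 meets C3: the carbon with the ester and cyano groups is joined to the bromine-bearing alkyne carbon, and the outer nitrogen to the methyl-bearing alkyne carbon. C6-C5 forms as a new carbon-carbon bond and N2-C3 as a new nitrogen-carbon bond. No bond breaks outright in this step. C6-N9 drops to a single bond. C5-C3 goes from a triple bond to a double bond. N9-N2 is drawn as a double bond on both sides of the arrow, and the formal charges on N9 and N2 are gone from the product. In the product, C6 is a ring atom with four different neighbours: the ester carbon, the cyano carbon, N9 and C5. It is drawn with a defined configuration. The ring runs C6, N9, N2, C3, C5 and back to C6; the methyl group stays on C3 and the bromine atom on C5, and C3 and C5 now form the ring's carbon-carbon double bond. At the saddle point the reacting atoms form a ring of five atoms, and the ester's carbonyl group is s-cis to the C6-N9 bond. At B3LYP-D3(BJ)/def2-SVP in the gas phase: electronic energies, counted from the complex of the two partners; a bond's progress is the share made of its change in Wiberg bond order between the path's two ends. 25.4 kcal/mol up to the saddle point, -35.0 kcal/mol from end to end of the path. The saddle point has C6-C5 at 2.31 Å (bond order 0.26) and N2-C3 at 2.18 Å (bond order 0.30). At the saddle point the two forming bonds have come 27% of their way on the mean; its class, 233 steps computed alike, has a median of 27%, with eight of ten from 23% to 30%: this step lies inside that span. Halved at the median of their reaction energies, -44.0 kcal/mol, these steps show a median of 25% at the saddle points of the more downhill half and of 28% in the other half: in this class the bonds have come less far at the saddle points of the more downhill steps; this step is of the less downhill half. From class to class: of the 87 classes computed alike, the third whose median reaction energies are the most downhill (-107.9 kcal/mol to -31.5 kcal/mol) has its classes' saddle points at a median of 27%, the middle third 39%, the third at the uphill end (-9.5 kcal/mol to +39.7 kcal/mol) 51%; this step's class, at -44.0 kcal/mol, is of the first third; for related steps textbooks know this direction, the more downhill the earlier the saddle point, as the Hammond postulate. A next step of this step's class has 4 points to allow for around the class's median: eight of ten or more of its steps keep within that; less far the more downhill that next step is.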